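`C[C:3]#[N+:6][CH-:8][C:1](C(F)(F)F)=[C:7](C)[CH3:10]>>C/[CH:3]=[N:6]/[CH:8]=[C:1](/C(F)(F)F)[C:7](C)=[CH2:10]`

`C[C:3]#[N+:6][CH-:8][C:1](Oc1ccccc1)=[C:7](C)[CH3:10]>>C/[CH:3]=[N:6]/[CH:8]=[C:1](/Oc1ccccc1)[C:7](C)=[CH2:10]`

The two reactions drawn here belong to one class: read from left to right, each is a [1,6] shift of hydrogen from a methyl group, cis to the dipole on the far carbon of the vinyl group, to the nitrile carbon of a C-vinyl nitrile ylide, giving a 2-azatriene.

The single change between the two structures is the group on C1: a trifluoromethyl group in the trifluoromethyl member, a phenoxy group bound through its oxygen in the phenoxy member. The rest of the two reactants is drawn alike. Each reactant is an open chain with formal charges, the positive one on N6 and the negative one on C8. N6 is triply bonded to C3, which bears a methyl group, and singly bonded to C8, which bears one hydrogen. C8 is joined to C1, and C1 is doubly bonded to C7. C7 bears two methyl groups, and the carbon of one of them, labelled C10, holds H10. In both members H10-C3 forms and H10-C10 breaks, so H10 passes from one end of a chain of six atoms, C10, C7, C1, C8, N6 and C3, to the other. Along that chain C10-C7 rises to a double bond, C1-C8 rises to a double bond and C7-C1 drops to a single bond. The varied group sits on an inner atom of the chain: C1 is neither of the two carbons that gain or lose a bond to H10, and it lies two bonds from C10 and three bonds from C3. Each product carries no formal charge and is an azatriene with a methylene end at C10; C3 now bears the former H10 and its methyl group and is doubly bonded to N6, and the varied group stays on C1.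

Both kinds of energy rest on the geometries computed at B3LYP-D3(BJ)/def2-SVP, and the harmonic frequencies are computed there too; at 1.0 kcal/mol or less a gap counts as too close to call; the numbers compared are barriers at B3LYP-D3(BJ)/def2-SVP in the gas phase; either member's barrier starts from the reactant at its lowest located minimum; the free energies are for 298.15 K, each molecule taken as an ideal gas at 1 atm.

In electronic energy one finds a barrier of 9.0 kcal/mol for the trifluoromethyl member and of 13.4 kcal/mol for the phenoxy member: the trifluoromethyl member has the lower barrier, by 4.4 kcal/mol.

The barriers in free energy are 8.2 kcal/mol for the trifluoromethyl member and 13.4 kcal/mol for the phenoxy member, a gap of 5.2 kcal/mol with the trifluoromethyl member as the lower.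

Between electronic energy and free energy the two barriers move by -0.8 kcal/mol (the trifluoromethyl member) and 0.0 kcal/mol (the phenoxy member); the phenoxy member's barrier less the trifluoromethyl member's makes a gap of +4.4 kcal/mol before the change and of +5.2 kcal/mol after, a move of 0.8 kcal/mol.

For the 162 pairs counted in this class, which 148 reactions make up, a gap moves by 0.4 kcal/mol in the median where a barrier moves by 0.7 kcal/mol (sizes alone), and by 0.8 kcal/mol or less in eight pairs of ten; where the gap is called in electronic energy, in 55 pairs, the order holds in free energy in 45, turns in none and is too close to call in 10; the class's count takes in this pair too.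

With a further pair of the class in view, the gap in electronic energy stands for the gap in free energy, give or take 0.8 kcal/mol in eight cases of ten; a barrier by itself moves by 0.7 kcal/mol in the median, more than a gap (0.4 kcal/mol) but less than twice as far; how true the harmonic treatment is lies outside these numbers.

The gap of this pair moves by 0.8 kcal/mol, which lies within the 0.8 kcal/mol that covers eight cases of ten; the order of the two holds, with the trifluoromethyl member the lower in electronic energy as in free energy.

How often such an estimate holds was counted on some computed cases of the class; for further cases it may hold less often.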